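`COc1cccc([C:6]#[N+:1][CH2-:8])c1.FC(F)(F)[C:4]#[N:9]`

Notes on this step, for later. Two bonds have to be made: C6-C4 and C8-N9. The drawing has no bond that breaks. C4-N9 and C6-N1 are each drawn triple on the left and double on the right.

The reaction as drawn: `COc1cccc([C:6]#[N+:1][CH2-:8])c1.FC(F)(F)[C:4]#[N:9]>>COc1cccc([C:6]2=[N:1][CH2:8][N:9]=[C:4]2C(F)(F)F)c1`.

Left side first, `COc1cccc([C:6]#[N+:1][CH2-:8])c1`. It holds a chain of three atoms: C6, N1 and C8. C6 carries the benzene ring, which has a methoxy group meta to C6. C6 and N1 are joined by a triple bond, and N1 has the formal plus charge. C8 is a methylene end with the formal minus charge, bonded to N1. The other partner, `FC(F)(F)[C:4]#[N:9]`, has C4 carrying the trifluoromethyl group and triple-bonded to N9. So the ends of the chain have to meet the two ends of the cyano group: C6 goes to C4, and C8 goes to N9.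

The product is `COc1cccc([C:6]2=[N:1][CH2:8][N:9]=[C:4]2C(F)(F)F)c1`. In it C6 is bonded to N1, C4 and the benzene ring, C8 is a methylene group between N1 and N9, and C4 still carries the trifluoromethyl group. Its new ring has five atoms.

The step drawn here, read from left to right, is a 1,3-dipolar cycloaddition of a nitrile ylide to a cyano group.

For the numbers from here on, here the level is B3LYP-D3(BJ)/def2-SVP in the gas phase, energies are told in electronic energy and a barrier is measured from the complex of the two partners, save where something else is named. Also, bond orders are Wiberg bond orders in the IAO basis.

Where on the path does the transition state lie? The transition state lies at 27% of the stretch of the path in which the bonds change. How far have the two forming bonds come there? The two forming bonds have made 16% of their change in bond order at the transition state, on average: by that measure (under 40% early, over 60% late) it is early; where it lies on the way, in per cent of the stretch, is another measure. What distances and bond orders do C6-C4 and C8-N9 have at that place on the path? The point at 27% of the stretch of the path in which the bonds change has an electronic energy at B3LYP-D3(BJ)/def2-SVP in the gas phase of 1.8 kcal/mol above the complex of the two partners, with 2.26 Å for C6-C4 (bond order 0.26), 2.58 Å for C8-N9 (0.15).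

How high is the barrier? On this path the calculation finds a 1.8 kcal/mol barrier in electronic energy above the complex of the two partners at B3LYP-D3(BJ)/def2-SVP in the gas phase. Next to it stands a 3.3 kcal/mol barrier in electronic energy above the complex of the two partners at ωB97M-V/def2-TZVP//B3LYP-D3(BJ)/def2-SVP in the gas phase.

The path runs in two stages through a single transition state, with no minimum between them.

Which lengths and bond orders do C6-C4 and C8-N9 reach at the close of the stretch in which the bonds change? The point at 99% of the stretch of the path in which the bonds change has an electronic energy at B3LYP-D3(BJ)/def2-SVP in the gas phase of 52.6 kcal/mol below the complex of the two partners, with 1.60 Å for C6-C4 (bond order 0.97), 1.52 Å for C8-N9 (0.97). From the point at 99% of that stretch the energy has 10.3 kcal/mol yet to fall to the minimum at the product end of the path. The calculation gives a -62.9 kcal/mol reaction energy in electronic energy between the minima at the two ends of the path at B3LYP-D3(BJ)/def2-SVP in the gas phase.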